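`CS[C:1]1=[CH:2][C@@H:10]2[O:7][C:9](=O)[C@@:8]1(Cl)[CH:4]=[CH:5]2>>O=[C:9]=[O:7].CS[c:1]1[c:8](Cl)[cH:4][cH:5][cH:10][cH:2]1`

`CO[C@@:8]12[CH:4]=[CH:5][C@@H:10]([O:7][C:9]1=O)[CH:2]=[C:1]2SC>>CO[c:8]1[cH:4][cH:5][cH:10][cH:2][c:1]1SC.O=[C:9]=[O:7]`

As drawn, from left to right, either reaction is a retro-Diels-Alder loss of carbon dioxide from the bicyclic adduct of a 2-pyrone and an alkyne.

Same in the chloro member and the methoxy member: the skeleton, and everything that happens to it. Each starting molecule is a bridged lactone with bridgeheads C8 and C10. Three two-atom bridges run between them. One is the alkene C1-C2, with C1 on C8 and C2 on C10. One is the alkene C4-C5, with C4 on C8 and C5 on C10. The third is the lactone link: carbonyl carbon C9 is bonded to C8, ring oxygen O7 to C10. C1 carries a methylthio group in both.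

Two bonds break, C8-C9 and C10-O7, and no bond forms between atoms that were apart. O7-C9 rises to a double bond, and C9 leaves with O7 and its carbonyl oxygen as carbon dioxide. The remaining carbons stay joined in one ring, in the order C1, C2, C10, C5, C4, C8, and that ring is the benzene ring of the other product.

The one change is the group on C8: a chlorine atom in the chloro member, a methoxy group, bonded through oxygen, in the methoxy member. It sits on a reacting atom. C8 is one end of the breaking C8-C9 bond. In the benzene product it stands next to the methylthio group on C1.

Gaps of 1.0 kcal/mol or less are left uncalled; electronic energy and the level B3LYP-D3(BJ)/def2-SVP apply to every barrier here; each structure is the one optimised in the gas phase, with the solvent model added by a single-point calculation; a barrier means, for both members, the height above the reactant at its lowest located minimum.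

For the chloro member the barrier in the gas phase is 12.6 kcal/mol, for the methoxy member it is 11.4 kcal/mol; the gap is 1.2 kcal/mol, and the lower barrier is the methoxy member's.

The chloro member comes to a barrier of 11.8 kcal/mol in a conductor-like polarizable continuum model of toluene, the methoxy member to one of 10.5 kcal/mol: the two lie 1.3 kcal/mol apart, and the methoxy member has the lower barrier.

Going from the gas phase to the conductor-like model of toluene, the barrier of the chloro member moves by -0.8 kcal/mol, that of the methoxy member by -0.9 kcal/mol; the methoxy member's barrier less the chloro member's makes a gap of -1.2 kcal/mol before the change and of -1.3 kcal/mol after, a move of 0.1 kcal/mol.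

Across 329 counted pairs of 247 reactions in this class, the same change of medium moves a barrier by 0.5 kcal/mol in the median and a pair's gap by 0.2 kcal/mol, sizes without sign; eight of ten gaps move by 0.4 kcal/mol or less; 129 of the pairs have a gap that is called in the gas phase: in the conductor-like model of toluene the order is kept in 115 of these, turned round in none and too close to call in 14; this pair is among those counted.

With a further pair of the class in view, what the gap is in the gas phase serves as the estimate in the conductor-like model of toluene, and eight of ten stay within 0.4 kcal/mol of that; a single barrier is another matter: its median move, 0.5 kcal/mol, is at least twice the gap's, 0.2 kcal/mol; these numbers leave aside how near the continuum model comes to the truth.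

Worked on this pair: a move of 0.1 kcal/mol, within the allowance of 0.4 kcal/mol; the order of the two holds, with the methoxy member the lower in the gas phase as in the conductor-like model of toluene.

How often such an estimate holds was counted on some computed cases of the class; for further cases it may hold less often.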